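The bonds to make in `F/[CH:3]=[CH:6]/[CH:2]=[CH:5]/CCC/[CH:9]=[CH:7]/F>>F[C@@H:3]1[CH:6]=[CH:2][C@@H:5]2CCC[C@H:9]2[C@@H:7]1F` are C3-C7 and C5-C9. No carbon-carbon link is severed: C3-C6 drops to a single bond, C2-C5 drops to a single bond, C7-C9 drops to a single bond, and C6-C2 rises to a double bond. The step drawn here, read from left to right, is an intramolecular Diels-Alder reaction. Fluorine stands on C3 and on C7. The product holds a six-membered ring fused to a five-membered ring, and the three methylene groups of the tether lie in the five-membered ring.

At which level was the saddle point found? The saddle point and the minima on both sides were optimised at B3LYP-D3(BJ)/def2-SVP in the gas phase, and at the saddle point the ring fusion is trans. Each further level is a single point on those structures. Two questions are open: how high is the barrier, and how far does its value differ from level to level?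

Unless something else is named, an energy here is an electronic energy at B3LYP-D3(BJ)/def2-SVP in the gas phase and a barrier is counted from the reactant at its lowest located minimum. On the optimised structures the calculation gives a barrier of 28.3 kcal/mol above the reactant at its lowest located minimum, in electronic energy at B3LYP-D3(BJ)/def2-SVP in the gas phase. The step closes with a -30.9 kcal/mol reaction energy between the reactant and the product, each at its lowest located minimum, in electronic energy at B3LYP-D3(BJ)/def2-SVP in the gas phase.

What happens when only the basis set is exchanged? The computed climb now comes out as a barrier of 28.4 kcal/mol above the reactant at its lowest located minimum, in electronic energy at B3LYP-D3(BJ)/6-31G(d)//B3LYP-D3(BJ)/def2-SVP in the gas phase. The step ends with a -31.4 kcal/mol reaction energy between the reactant and the product, each at its lowest located minimum, in electronic energy at B3LYP-D3(BJ)/6-31G(d)//B3LYP-D3(BJ)/def2-SVP in the gas phase. Going from B3LYP-D3(BJ)/def2-SVP to B3LYP-D3(BJ)/6-31G(d)//B3LYP-D3(BJ)/def2-SVP, in electronic energy in the gas phase, moves the barrier, counted from the reactant at its lowest located minimum, by 0.1 kcal/mol: the two values count as about the same.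

What does M06-2X/6-31G(d) make of these structures? Its calculation has a barrier of 30.2 kcal/mol above the reactant at its lowest located minimum, in electronic energy at M06-2X/6-31G(d)//B3LYP-D3(BJ)/def2-SVP in the gas phase. The step closes with a -37.0 kcal/mol reaction energy between the reactant and the product, each at its lowest located minimum, in electronic energy at M06-2X/6-31G(d)//B3LYP-D3(BJ)/def2-SVP in the gas phase. Going from B3LYP-D3(BJ)/def2-SVP to M06-2X/6-31G(d)//B3LYP-D3(BJ)/def2-SVP, in electronic energy in the gas phase, raises the barrier, counted from the reactant at its lowest located minimum, by 1.9 kcal/mol.

And with the basis set changed again, at M06-2X/def2-TZVP? The saddle point now stands at a barrier of 32.2 kcal/mol above the reactant at its lowest located minimum, in electronic energy at M06-2X/def2-TZVP//B3LYP-D3(BJ)/def2-SVP in the gas phase. The product end comes with a -32.4 kcal/mol reaction energy between the reactant and the product, each at its lowest located minimum, in electronic energy at M06-2X/def2-TZVP//B3LYP-D3(BJ)/def2-SVP in the gas phase. Going from B3LYP-D3(BJ)/def2-SVP to M06-2X/def2-TZVP//B3LYP-D3(BJ)/def2-SVP, in electronic energy in the gas phase, raises the barrier, counted from the reactant at its lowest located minimum, by 3.9 kcal/mol.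

Two levels with that basis set remain. What does PBE0-D3(BJ)/def2-TZVP give? The climb here is a barrier of 27.8 kcal/mol above the reactant at its lowest located minimum, in electronic energy at PBE0-D3(BJ)/def2-TZVP//B3LYP-D3(BJ)/def2-SVP in the gas phase. The step closes with a -36.6 kcal/mol reaction energy between the reactant and the product, each at its lowest located minimum, in electronic energy at PBE0-D3(BJ)/def2-TZVP//B3LYP-D3(BJ)/def2-SVP in the gas phase. Going from B3LYP-D3(BJ)/def2-SVP to PBE0-D3(BJ)/def2-TZVP//B3LYP-D3(BJ)/def2-SVP, in electronic energy in the gas phase, moves the barrier, counted from the reactant at its lowest located minimum, by 0.5 kcal/mol: the two values count as about the same.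

What, lastly, does ωB97X-D/def2-TZVP give? The computed climb is a barrier of 34.6 kcal/mol above the reactant at its lowest located minimum, in electronic energy at ωB97X-D/def2-TZVP//B3LYP-D3(BJ)/def2-SVP in the gas phase. The step ends with a -33.3 kcal/mol reaction energy between the reactant and the product, each at its lowest located minimum, in electronic energy at ωB97X-D/def2-TZVP//B3LYP-D3(BJ)/def2-SVP in the gas phase. Going from B3LYP-D3(BJ)/def2-SVP to ωB97X-D/def2-TZVP//B3LYP-D3(BJ)/def2-SVP, in electronic energy in the gas phase, raises the barrier, counted from the reactant at its lowest located minimum, by 6.3 kcal/mol.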